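`C[C:1]1(C)[O:8][O:3][NH:7][CH2:4]1`

Student: If I quote a barrier for the opening of this ring, how does the number depend on the level it was obtained at?

Tutor: Start with the bonds. N7-O3 breaks and C1-C4 breaks. Those are the two ring bonds that must be given up, and no new bond forms between atoms that were apart. The reactant `C[C:1]1(C)[O:8][O:3][NH:7][CH2:4]1` is a five-membered ring in which C1 carries two methyl groups and is joined to O8 and to C4, while O8 is joined to O3, O3 to N7, and N7 to C4. Cutting the ring at those two places leaves two fragments. One keeps C1, O8 and O3 and is drawn as `C[C:1](C)=[O+:8][O-:3]`, where C1-O8 rises to a double bond and formal charges stand on the two oxygen atoms. The other keeps C4 and N7 and is drawn as `[NH:7]=[CH2:4]`, where C4-N7 rises to a double bond. The whole step is `C[C:1]1(C)[O:8][O:3][NH:7][CH2:4]1>>C[C:1](C)=[O+:8][O-:3].[NH:7]=[CH2:4]`.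

The saddle point and the minima on both sides of it were optimised at B3LYP-D3(BJ)/def2-SVP; every other level enters as a single point on those geometries. Two questions are open. How high is the climb to the saddle point at the geometry's own level? What do the other two levels make of it?

A convention comes before any energy: what follows is electronic energy at B3LYP-D3(BJ)/def2-SVP in the gas phase wherever nothing else is named, with each barrier counted from the minimum at the reactant end of the path.

For the barrier, on the geometries optimised at B3LYP-D3(BJ)/def2-SVP, the saddle point's and those of the minima on both sides, the barrier in electronic energy above the minimum at the reactant end of the path in the gas phase comes to 40.2 kcal/mol at B3LYP-D3(BJ)/def2-SVP, 41.1 kcal/mol at B3LYP/def2-SVP and 46.8 kcal/mol at ωB97M-V/def2-TZVP.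

The reaction energies come next, level by level. The geometry's own level yields a reaction energy of 21.4 kcal/mol in electronic energy between the minima at the two ends of the path at B3LYP-D3(BJ)/def2-SVP in the gas phase. The same functional taken with its dispersion term left off yields a reaction energy of 18.2 kcal/mol in electronic energy between the minima at the two ends of the path at B3LYP/def2-SVP//B3LYP-D3(BJ)/def2-SVP in the gas phase. The third level yields a reaction energy of 23.7 kcal/mol in electronic energy between the minima at the two ends of the path at ωB97M-V/def2-TZVP//B3LYP-D3(BJ)/def2-SVP in the gas phase.

Now the shifts of the barrier against the geometry's own level, in the same order. Going from B3LYP-D3(BJ)/def2-SVP to B3LYP/def2-SVP//B3LYP-D3(BJ)/def2-SVP, in electronic energy in the gas phase, moves the barrier, counted from the minimum at the reactant end of the path, by 0.9 kcal/mol, which counts as about the same. Going from B3LYP-D3(BJ)/def2-SVP to ωB97M-V/def2-TZVP//B3LYP-D3(BJ)/def2-SVP, in electronic energy in the gas phase, raises the barrier, counted from the minimum at the reactant end of the path, by 6.6 kcal/mol.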